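Bonds to be made and broken, named by atom label, are read from the drawn reaction `[N-:5]=[N+:8]=[O:7].Fc1cc(F)cc(C[C:4]#[CH:3])c1>>Fc1cc(F)cc(C[c:4]2[n:5][n:8][o:7][cH:3]2)c1`. The step drawn here, read from left to right, is a 1,3-dipolar cycloaddition of nitrous oxide to an alkyne. Two bonds have to be made, O7-C3 and N5-C4, and none of the drawn bonds has to break. Nitrous oxide supplies three atoms in a row: N5, the terminal nitrogen with a formal negative charge; N8, the central nitrogen with a formal positive charge; and O7, the other terminus. The alkyne supplies two atoms, C3 and C4, joined by a triple bond. C3 is the terminal alkyne carbon and bears a hydrogen. C4 bears a methylene group, which links it to a benzene ring with two fluorine atoms, each meta to the methylene. The product carries a ring of five atoms, closed through the two new bonds. Nothing was optimised in a solvent model: the gas-phase geometries are kept, and the energy in such a model is computed on them as they are; barriers are told in electronic energy, at B3LYP-D3(BJ)/def2-SVP; the zero of every barrier is the separated molecules. This step's barrier is 25.3 kcal/mol in a conductor-like polarizable continuum model of acetonitrile and 24.2 kcal/mol in the SMD (solvation model based on density) continuum model of acetonitrile, a shift of -1.1 kcal/mol with the change of model. Looking at all 99 counted steps of this class, eight of ten shifts lie from -1.2 kcal/mol to -0.7 kcal/mol, around a median of -1.1 kcal/mol; this step, itself counted, lies within that span. When a further step of the class is taken up, take 1.1 kcal/mol off the value in the conductor-like model of acetonitrile, and the result estimates that step's barrier in the SMD model of acetonitrile; the margin on that is 0.4 kcal/mol, the span's greatest distance from the median; the margin is as wide as the shift scatters in the class and says nothing of a model's accuracy. For the step at hand, 25.3 kcal/mol less 1.1 kcal/mol gives 24.2 kcal/mol, the very value computed in the SMD model of acetonitrile, to the tenth; had nothing been taken off, 1.1 kcal/mol would lie between the two.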